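Question: for the step `CC(=O)[C:6](COC/[CH:7]=[CH:5]/[CH:8]=[CH2:4])=[CH2:3]>>CC(=O)[C@:6]12COC[C@@H:7]1[CH:5]=[CH:8][CH2:4][CH2:3]2`, how high is the barrier, and how far does that number differ from one level of theory to another?

Two bonds have to be made, C4-C3 and C7-C6, and no bond has to be broken outright, as the drawn step only moves double bonds. C8-C5 rises to a double bond, and C4-C8, C5-C7 and C3-C6 each drop to a single bond. In the reactant, C7, C5, C8 and C4 make up a chain of two conjugated double bonds, and C3-C6 is a third double bond. C6 bears the acetyl group and a methylene group; that methylene group is joined to the ether oxygen, and a second methylene group leads from the oxygen to C7. Closing C7-C6 therefore makes a five-membered ring that holds the oxygen, and closing C4-C3 as well makes a six-membered carbocycle, so the product has two fused rings. As drawn, from left to right, this step is an intramolecular Diels-Alder reaction.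

The saddle point and the minima on both sides were optimised at B3LYP-D3(BJ)/def2-SVP in gas phase, and every other level here is a single point on those geometries. The saddle point is trans and s-cis: the non-reacting carbonyl group on C6 has its oxygen on the same side of its bond to C6 as the double bond C3-C6.

How high does this saddle point lie, and what reaction energy goes with it? What do three further levels give, and how far does each barrier stand from the first? Unless the sentence names something else, read every energy as electronic energy at B3LYP-D3(BJ)/def2-SVP in the gas phase and every barrier as measured from the reactant at its lowest located minimum.

The calculation gives the step a barrier of 19.6 kcal/mol above the reactant at its lowest located minimum, in electronic energy at B3LYP-D3(BJ)/def2-SVP in the gas phase. Between the two ends of the step it finds a reaction energy that comes to -26.9 kcal/mol between the reactant and the product, each at its lowest located minimum, in electronic energy at B3LYP-D3(BJ)/def2-SVP in the gas phase.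

The next level to take is M06-2X/def2-TZVP. A single point there yields a barrier of 24.8 kcal/mol above the reactant at its lowest located minimum, in electronic energy at M06-2X/def2-TZVP//B3LYP-D3(BJ)/def2-SVP in the gas phase. Alongside it stands a reaction energy that comes to -27.5 kcal/mol between the reactant and the product, each at its lowest located minimum, in electronic energy at M06-2X/def2-TZVP//B3LYP-D3(BJ)/def2-SVP in the gas phase. With B3LYP-D3(BJ)/def2-SVP as the reference, M06-2X/def2-TZVP//B3LYP-D3(BJ)/def2-SVP gives a barrier, counted from the reactant at its lowest located minimum, that is 5.2 kcal/mol higher, in electronic energy in the gas phase.

Two levels remain, ωB97M-V/def2-TZVP and ωB97X-D/def2-TZVP, taken one after the other. The step now has a barrier of 24.6 kcal/mol above the reactant at its lowest located minimum, in electronic energy at ωB97M-V/def2-TZVP//B3LYP-D3(BJ)/def2-SVP in the gas phase. With it comes a reaction energy that comes to -31.1 kcal/mol between the reactant and the product, each at its lowest located minimum, in electronic energy at ωB97M-V/def2-TZVP//B3LYP-D3(BJ)/def2-SVP in the gas phase. With B3LYP-D3(BJ)/def2-SVP as the reference, ωB97M-V/def2-TZVP//B3LYP-D3(BJ)/def2-SVP gives a barrier, counted from the reactant at its lowest located minimum, that is 5.0 kcal/mol higher, in electronic energy in the gas phase.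

The last single point assigns the step a barrier of 26.4 kcal/mol above the reactant at its lowest located minimum, in electronic energy at ωB97X-D/def2-TZVP//B3LYP-D3(BJ)/def2-SVP in the gas phase. Beside it stands a reaction energy that comes to -29.5 kcal/mol between the reactant and the product, each at its lowest located minimum, in electronic energy at ωB97X-D/def2-TZVP//B3LYP-D3(BJ)/def2-SVP in the gas phase. With B3LYP-D3(BJ)/def2-SVP as the reference, ωB97X-D/def2-TZVP//B3LYP-D3(BJ)/def2-SVP gives a barrier, counted from the reactant at its lowest located minimum, that is 6.8 kcal/mol higher, in electronic energy in the gas phase.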